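How does the step `CC[S@:1](=O)[O:5][CH2:7][CH:2]=[C:4](C)C>>CC[S@:1](=O)(=[O:5])[C:4](C)(C)[CH:2]=[CH2:7]` run, bond by bond, and how high is its barrier?

Five atoms form the ring in which the bonds change: S1, O5, C7, C2 and C4. The step drawn here, read from left to right, is a [2,3] rearrangement of an allyl sulfinate to an allyl sulfone. In the reactant, O5 links S1 to the methylene carbon C7, C7 is bonded to C2, and C2 is double-bonded to C4. Two methyl groups sit on C4, the carbon that takes the new bond to sulfur. The ethyl group and the second oxygen stay on S1. The drawing demands that C4-S1 forms and C7-O5 breaks. C2-C7 rises to a double bond, C4-C2 drops to a single bond, and O5-S1 rises to a double bond. Do the bonds change in one stage or in separate ones, and which of the two main bonds has come further at the transition state?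

Along the path the bonds change in one stage. The optimised saddle point has lengths of 2.66 Å for C4-S1 and 2.16 Å for C7-O5 at the transition state. For scale, the path starts with C7-O5 at 1.44 Å at the reactant end of the path and ends with C4-S1 at 1.89 Å at the product end of the path.

How far has each bond come? Charges are IAO charges and bond orders are Wiberg bond orders in the IAO basis, at B3LYP-D3(BJ)/def2-SVP. Here, C4-S1 stands at 23% of its change in bond order at the transition state, while C7-O5 stands at 68% of its change in bond order. As for the sequence, along the path C7-O5 changes before C4-S1. Which bond carries the motion across the saddle point? The structure has a single imaginary frequency of 247i cm-1, and C7-O5 makes up 90% of the stretching of the two forming and breaking bonds in the imaginary mode. Where does this point lie between reactant and product? On average the two forming and breaking bonds stand at 46% of their change in bond order at the transition state, and this is a central transition state.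

What happens to the charge on the oxygen that leaves C7? The calculation places -0.58 e on O5 at the reactant end of the path and -0.78 e on O5 at the transition state. Sulfur, the partner of this oxygen in O5-S1, carries 1.22 e on S1 at the reactant end of the path and 1.37 e on S1 at the transition state.

How high is the step, and where does it end? What follows is electronic energy at PBE0-D3(BJ)/def2-TZVP on geometries from B3LYP-D3(BJ)/def2-SVP in the gas phase wherever nothing else is named, with each barrier counted from the reactant at its lowest located minimum. The climb comes out as a 29.1 kcal/mol barrier above the reactant at its lowest located minimum, in electronic energy at PBE0-D3(BJ)/def2-TZVP//B3LYP-D3(BJ)/def2-SVP in the gas phase. The step ends with a reaction energy of -12.0 kcal/mol between the reactant and the product, each at its lowest located minimum, in electronic energy at PBE0-D3(BJ)/def2-TZVP//B3LYP-D3(BJ)/def2-SVP in the gas phase.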